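The reacting atoms and the groups that sit on them can be read from the labelled reaction, `[BH3-:7][NH3+:3].CCC/[CH:1]=[N:5]/C>>[BH2:7][NH2:3].CCC[CH2:1][NH:5]C`. As drawn, from left to right, this step is a transfer of two hydrogens from an amine borane to an imine. The amine borane `[BH3-:7][NH3+:3]` has a boron atom, B7, and a nitrogen atom, N3, joined by a single bond, and hydrogen is all that either atom bears beyond that bond. B7 carries three hydrogens, among them H7, and N3 carries three, among them H3. The drawing places a formal negative charge on B7 and a formal positive charge on N3. The imine `CCC/[CH:1]=[N:5]/C` has a double bond between C1 and N5. C1 bears one hydrogen and a propyl chain, while N5 bears a methyl group and carries no hydrogen. Neither molecule holds a ring.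

Two bonds form and two break. H3-N5 forms and H3-N3 breaks, so H3 passes from one nitrogen to the other. H7-C1 forms and B7-H7 breaks, so H7 passes from boron to carbon. In the same step C1-N5 drops to a single bond. B7-N3 is drawn as a single line on both sides of the arrow. The boron product `[BH2:7][NH2:3]` keeps two hydrogens on B7 and two on N3, and its drawing carries neither of the formal charges. The amine product `CCC[CH2:1][NH:5]C` has a methylene group at C1, now part of a butyl chain, and N5 is a secondary amine nitrogen that bears the former H3, the methyl group and C1.

Electronic energies in the gas phase, barriers from the separated molecules; both levels on geometries from B3LYP-D3(BJ)/def2-SVP. The barrier of this step: 5.3 kcal/mol at B3LYP-D3(BJ)/def2-SVP; 9.0 kcal/mol at B3LYP-D3(BJ)/def2-TZVP; the move, +3.7 kcal/mol. Of its class 44 steps are computed alike: for them that move has a median of +4.4 kcal/mol, and eight of ten lie between +4.1 kcal/mol and +5.1 kcal/mol: this step lies under the lower end of that span. What to allow for on a next step of this class computed alike: 0.7 kcal/mol around the barrier at B3LYP-D3(BJ)/def2-SVP with the class's median added, as in eight of ten or more of these steps. For this step the sum is 9.7 kcal/mol and the barrier at B3LYP-D3(BJ)/def2-TZVP 9.0 kcal/mol: 0.7 kcal/mol apart, within the allowance.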